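`C=CC[N+:3](=[CH2:1])[O-:9].CC(C)[C:2]#[CH:8]>>C=CC[N:3]1[CH2:1][C:2](C(C)C)=[CH:8][O:9]1`

`C=CC[N+:3](=[CH2:1])[O-:9].C[C:2]#[CH:8]>>C=CC[N:3]1[CH2:1][C:2](C)=[CH:8][O:9]1`

As drawn, from left to right, either reaction is a 1,3-dipolar cycloaddition of a nitrone to an alkyne.

The single change between the two structures lies in the alkyne: the isopropyl member has an isopropyl group on C2, and the methyl member has a methyl group on that atom. The nitrone is the same molecule in both reactions. Its nitrogen, N3, bears an allyl group, a double bond to the methylene carbon C1 and a single bond to the oxygen O9. The formal positive charge stands on N3 and the formal negative charge on O9. Each alkyne is terminal: C2 is triply bonded to C8, and C8 carries one hydrogen. In both reactions two bonds form, C1-C2 and O9-C8, and no bond breaks as drawn. C1-N3 drops to a single bond, and C2-C8 is a double bond in the product. The varied group therefore sits directly on a reacting atom, C2, one end of the new bond C1-C2. Each product is a neutral five-membered ring running through N3, C1, C2, C8 and O9, with the allyl group on N3 and the isopropyl or methyl group on C2.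

Both members' barriers are counted from the separated molecules; the barriers are told in electronic energy, all of them at B3LYP-D3(BJ)/def2-SVP; gaps of 1.0 kcal/mol or less are left uncalled; both media are asked on one set of geometries, optimised in the gas phase.

In the gas phase, the isopropyl member has a barrier of 9.2 kcal/mol and the methyl member one of 10.3 kcal/mol: the two lie 1.1 kcal/mol apart, and the isopropyl member has the lower barrier.

The isopropyl member comes to a barrier of 12.5 kcal/mol in a conductor-like polarizable continuum model of acetonitrile, the methyl member to one of 13.8 kcal/mol: the two lie 1.3 kcal/mol apart, and the isopropyl member has the lower barrier.

The barriers move by +3.3 kcal/mol for the isopropyl member and by +3.5 kcal/mol for the methyl member between the gas phase and the conductor-like model of acetonitrile; with its sign, as the methyl member's barrier less the isopropyl member's, the gap reads +1.1 kcal/mol and then +1.3 kcal/mol: a move of 0.2 kcal/mol.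

For the 266 pairs counted in this class, which 274 reactions make up, a gap moves by 0.4 kcal/mol in the median where a barrier moves by 4.0 kcal/mol (sizes alone), and by 0.8 kcal/mol or less in eight pairs of ten; the order that is called in the gas phase, in 183 pairs, stands in the conductor-like model of acetonitrile in 162, is turned round in 1 and is too close to call in 20; this pair is among those counted.

When a further pair of the class is taken up, the gap in the conductor-like model of acetonitrile is estimated as the gap in the gas phase, plus or minus 0.8 kcal/mol in eight cases of ten; a single barrier is another matter: its median move, 4.0 kcal/mol, is at least twice the gap's, 0.4 kcal/mol; the 0.8 kcal/mol comes from the spread of the gaps' moves and holds nothing of the error of the continuum model.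

The gap of this pair moves by 0.2 kcal/mol, which lies within the 0.8 kcal/mol of eight in ten; the pair's order holds: the isopropyl member has the lower barrier in the gas phase and in the conductor-like model of acetonitrile.

How often such an estimate holds was counted on some computed cases of the class; for further cases it may hold less often.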